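On the alkene side of `C/[CH:6]=[CH:9]\O.N=[C:5]=[O:1]>>[H]/N=[C:5]1/[O:1][CH:9](O)[CH:6]1C`, a methyl group sits on C6 and a hydroxyl group on C9, and each of these two carbons also carries one hydrogen.

The steps classed with this one are steps that start from two molecules, taken from a public data set and computed anew; they share one pattern of bonds with it: a carbon-carbon bond forms, a carbon-oxygen bond forms, a carbon-carbon double bond becomes a single bond and a carbon-oxygen double bond becomes a single bond. For the class it counts which bonds change and which of them share an atom, nothing else in the molecules; no member has more than 10 non-hydrogen atoms.

One molecule is an enol, with its methyl and hydroxyl groups drawn on the same side of the C9-C6 double bond. The other molecule is isocyanic acid, a chain of three heavy atoms: a nitrogen bearing one hydrogen is doubly bonded to C5, and C5 is doubly bonded to O1. C5 carries no hydrogen, and O1 is a terminal oxygen. C6-C5 forms between the methyl-bearing carbon of the enol and the central carbon of isocyanic acid. C9-O1 forms between the hydroxyl-bearing carbon and the terminal oxygen. C9-C6 drops to a single bond, and C5-O1 drops to a single bond. The product is an oxetane, a new four-membered ring of C5, O1, C9 and C6, in which C5 bears the imine nitrogen with its hydrogen outside the ring, O1 links C5 to C9, C9 bears the hydroxyl group and one hydrogen, and C6 bears the methyl group and one hydrogen.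

Barriers from the separated molecules, in electronic energy, in the gas phase, on geometries optimised at B3LYP-D3(BJ)/def2-SVP. This step's barrier reads 43.1 kcal/mol at M06-2X/def2-TZVP and 41.2 kcal/mol at ωB97M-V/def2-TZVP, a move by -1.9 kcal/mol. The 193 steps of its class computed alike show -1.5 kcal/mol in the median for that change, eight of ten between -2.3 kcal/mol and -0.9 kcal/mol: this step lies inside that span. The barrier at M06-2X/def2-TZVP with the class's median added came within 0.8 kcal/mol of the barrier at ωB97M-V/def2-TZVP in eight of ten or more of these steps: allow for as much on a next step of the class. For this step the sum of 43.1 kcal/mol and the median is 41.6 kcal/mol; the barrier at ωB97M-V/def2-TZVP is 41.2 kcal/mol, 0.4 kcal/mol away, within the allowance; without the median the distance is 1.9 kcal/mol. This step belongs to the 193 steps counted.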